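`C[C:6]([CH:9]=[CH2:4])=[CH2:5].CC/[CH:2]=[N:8]/C`

What changes along with the barrier when the group on C6 of this diene is swapped?

Begin with that one position. C6 carries a methyl, methoxy, chloro, formyl, bromo or fluoro group, and the rest of both molecules stays the same throughout. Here is the methyl member as a drawn reaction, with labels on the reacting atoms: `C[C:6]([CH:9]=[CH2:4])=[CH2:5].CC/[CH:2]=[N:8]/C>>CC[C@@H:2]1[CH2:5][C:6](C)=[CH:9][CH2:4][N:8]1C`. The diene is `C=CC(=C)C`, and its partner is `CC/[CH:2]=[N:8]/C`, which brings a carbon-nitrogen double bond between C2 and N8.

Read the drawing from the two ends of the diene. C5 and C4 are its terminal carbons, C6 and C9 its inner ones. Two bonds form in every member: C5-C2 forms at one end and C4-N8 forms at the other. Around the ring, C6-C9 rises to a double bond, C5-C6 drops to a single bond, C9-C4 drops to a single bond and C2-N8 drops to a single bond. The reacting atoms form a ring of six atoms at the transition state.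

Now place the group. It is attached to C6, a carbon that takes no new bond, and it stays on C6 in the product. C6 is bonded directly to C5 and reaches C4 through C9. As drawn, the groups fall into three sets by the atom bonded to C6: carbon in the methyl and formyl members, oxygen in the methoxy member, and a halogen atom in the chloro, bromo and fluoro members.

How high is the climb for each group? The setting, unless another is named: electronic energy, ωB97M-V/def2-TZVP//B3LYP-D3(BJ)/def2-SVP, the gas phase, with a barrier measured from the separated molecules. The highest barriers in electronic energy above the separated molecules at ωB97M-V/def2-TZVP//B3LYP-D3(BJ)/def2-SVP in the gas phase in the series are about the same: 25.6 kcal/mol for the methoxy member and 25.5 kcal/mol for the methyl member. For the fluoro member the calculation has a 23.6 kcal/mol barrier in electronic energy above the separated molecules at ωB97M-V/def2-TZVP//B3LYP-D3(BJ)/def2-SVP in the gas phase for the fluoro member. The chloro member comes with a 23.0 kcal/mol barrier in electronic energy above the separated molecules at ωB97M-V/def2-TZVP//B3LYP-D3(BJ)/def2-SVP in the gas phase for the chloro member. The barrier in electronic energy above the separated molecules at ωB97M-V/def2-TZVP//B3LYP-D3(BJ)/def2-SVP in the gas phase for the formyl member, 22.0 kcal/mol, and that for the bromo member, 22.7 kcal/mol, are about the same. The series covers a range of 3.6 kcal/mol between the lowest and the highest value of the barrier in electronic energy above the separated molecules at ωB97M-V/def2-TZVP//B3LYP-D3(BJ)/def2-SVP in the gas phase in the series.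

Which other quantity changes from member to member with that barrier? Take the structures at the saddle point one quantity at a time. Charges are IAO charges and bond orders are Wiberg bond orders in the IAO basis, at B3LYP-D3(BJ)/def2-SVP. Start with the carbon-carbon bond that is forming: in rising order of the share of its change in bond order that C5-C2 has made at the transition state: the fluoro member, 24%, and the bromo member, 25%, and the chloro member, 25%, about the same; the formyl member, 31%, and the methoxy member, 31%, and the methyl member, 32%, about the same. Which of the two new bonds has come further in the chloro, bromo and fluoro members? C4-N8 is further along than C5-C2 at the transition state of the bromo member, at the transition state of the chloro member, C4-N8 is further along than C5-C2, and at the transition state of the fluoro member, C4-N8 is further along than C5-C2. As for the place on the path, the transition state of the methoxy member is central, and the transition state of the methyl member is early.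

Next, the distance across the forming bond to nitrogen. The optimised structures have C4-N8 at 1.97 Å at the transition state of the methyl member, C4-N8 at 2.02 Å at the transition state of the formyl member and C4-N8 at 1.94 Å at the transition state of the methoxy member. Among the remaining groups they have C4-N8 at 1.91 Å at the transition state of the chloro member, C4-N8 at 1.91 Å at the transition state of the bromo member and C4-N8 at 1.89 Å at the transition state of the fluoro member. And the C4-N8 distance, does it go along with the barrier?

Among the six members, in four of the seven pairs that differ in both, the lower barrier in electronic energy above the separated molecules at ωB97M-V/def2-TZVP//B3LYP-D3(BJ)/def2-SVP in the gas phase goes with the shorter C4-N8 distance at the transition state, in the other three with the longer: the two do not go one way together; in two further pairs the barrier differs though that distance does not.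

Now the reaction energies, taken between the two ends of the reaction. In rising order of the reaction energy in electronic energy between the separate, relaxed molecules of the two sides at ωB97M-V/def2-TZVP//B3LYP-D3(BJ)/def2-SVP in the gas phase: the formyl member, -36.7 kcal/mol; the bromo member, -34.0 kcal/mol, and the chloro member, -33.8 kcal/mol, about the same; the fluoro member, -32.6 kcal/mol, and the methoxy member, -32.5 kcal/mol, and the methyl member, -32.4 kcal/mol, about the same. Does the reaction energy go along with the barrier here?

Among the six members, in every pair that differs in both, the lower barrier in electronic energy above the separated molecules at ωB97M-V/def2-TZVP//B3LYP-D3(BJ)/def2-SVP in the gas phase goes with the lower reaction energy between the separate, relaxed molecules of the two sides; in two further pairs the barrier differs though the reaction energy does not.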